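`c1cc([C@H:2]2[N:5]=[CH:1][CH2:9]2)ccn1`

The four-membered ring of the reactant holds C2, N5, C1 and C9. C2 bears the pyridine ring and one hydrogen, and it is bonded to N5 and to the methylene carbon C9. N5 is joined by a double bond to C1, which bears one hydrogen and closes the ring through C9. The step as drawn is `c1cc([C@H:2]2[N:5]=[CH:1][CH2:9]2)ccn1>>c1cc(/[CH:2]=[N:5]\[CH:1]=[CH2:9])ccn1`. As drawn, from left to right, this step is a four-electron ring opening of a 1-azetine. The drawn structures name the bonds in play. C9-C2 breaks, and the four-membered ring is lost with it. N5-C2 rises to a double bond, C9-C1 rises to a double bond, and C1-N5 drops to a single bond. The product is an open chain that runs from the pyridine ring through C2, N5 and C1 to a methylene end at C9.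

The saddle point and the minima on both sides were optimised at B3LYP-D3(BJ)/def2-SVP, and each other level is a single point on those geometries. How high does this saddle point stand over the reactant? What barrier does each other level give, and how far does it lie from the barrier at the geometry's own level?

For the energies, what follows is electronic energy at B3LYP-D3(BJ)/def2-SVP in the gas phase wherever nothing else is named, with each barrier counted from the reactant at its lowest located minimum. The optimised saddle point carries a 34.3 kcal/mol barrier in electronic energy above the reactant at its lowest located minimum at B3LYP-D3(BJ)/def2-SVP in the gas phase. The next single point, with a new basis set, gives a 32.9 kcal/mol barrier in electronic energy above the reactant at its lowest located minimum at B3LYP-D3(BJ)/def2-TZVP//B3LYP-D3(BJ)/def2-SVP in the gas phase. The last single point, with a different functional on that basis set, returns a 38.1 kcal/mol barrier in electronic energy above the reactant at its lowest located minimum at M06-2X/def2-TZVP//B3LYP-D3(BJ)/def2-SVP in the gas phase.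

The open chain and the ring also differ in energy, and the same three levels apply. The geometry's own level assigns the step a reaction energy of -7.8 kcal/mol in electronic energy between the separate, relaxed molecules of the two sides at B3LYP-D3(BJ)/def2-SVP in the gas phase. The first single point gives a reaction energy of -9.5 kcal/mol in electronic energy between the separate, relaxed molecules of the two sides at B3LYP-D3(BJ)/def2-TZVP//B3LYP-D3(BJ)/def2-SVP in the gas phase. The second gives a reaction energy of -4.3 kcal/mol in electronic energy between the separate, relaxed molecules of the two sides at M06-2X/def2-TZVP//B3LYP-D3(BJ)/def2-SVP in the gas phase.

How far does each single-point barrier lie from the barrier at the geometry's own level? Taking the basis set first, set against B3LYP-D3(BJ)/def2-SVP, B3LYP-D3(BJ)/def2-TZVP//B3LYP-D3(BJ)/def2-SVP lowers the barrier, counted from the reactant at its lowest located minimum, by 1.4 kcal/mol, both in electronic energy in the gas phase. For the other functional, set against B3LYP-D3(BJ)/def2-SVP, M06-2X/def2-TZVP//B3LYP-D3(BJ)/def2-SVP raises the barrier, counted from the reactant at its lowest located minimum, by 3.8 kcal/mol, both in electronic energy in the gas phase.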